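Here is my structure. `CC(C)(C)c1nc2cc(S(=O)(=O)CC3CC3)ccc2n1[CH2:7][CH:5]1[CH2:3][CH2:2][N:1]([CH:8]=[O:6])[CH2:9][CH2:4]1` I start at the far end, at the cyclopropyl ring. A methylene ties it to a sulfonyl group. The sulfonyl group sits on the benzene part of a benzimidazole. I cross to the imidazole part. The carbon between its nitrogens carries a tert-butyl group. The other side of that ring holds a nitrogen bonded to the methylene C7. C7 leads me to C5, and C5 belongs to a saturated ring. I walk around it: C5-C3, C3-C2, C2-N1, N1-C9, C9-C4, C4-C5. N1 carries the formyl carbon C8, and C8 holds O6. The moving part is the chain C3-C2-N1-C9-C4-C5. The step is a piperidine ring leaving its chair. Every bond stays in place along the way. The source of both energies and geometries is a neural network potential named OrbMol v2. A blind forecast came ahead of all that.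

The forecaster saw a saturated ring whose nitrogen N1 carried a formyl group, and reasoned that amide conjugation held N1 nearly planar, with the formyl plane kept aligned with C2 and C9. The forecaster then placed the flattened segment of a half-chair-like transition region around N1, where planarity cost little, and took the barrier to be slightly under that of a plain cyclohexane ring. Eclipsing along C2-C3, C3-C5, C5-C4 and C4-C9 still had to be paid, which kept that trim small. C7, with the bulky benzimidazole and its tert-butyl group, sat on C5 far from N1, and the forecaster let it start equatorial and stay pseudo-equatorial, adding little strain. The packing around the tert-butyl group moved with the side chain and hardly touched the ring, and any dispersion contact between the aromatic part and the ring counted for little. The twist-boat was placed a little under the carbocyclic gap above the chair, because the planar nitrogen and shorter carbon-nitrogen bonds relieved some torsional penalty. The formyl group was taken to stay conjugated throughout, without rotating.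

Now I open the calculation. In the chair, C7 on C5 is equatorial. A chair lies at the start and a twist-boat at the end. The potential mimics ωB97M-V/def2-TZVPD. I turn to the energies now. Barriers start from the first minimum, as gas-phase electronic energy. The path passes through a saddle point 8.3 kcal/mol above the start. The barrier comes from one starting conformer. The guess for the barrier, 10.0 kcal/mol, lay 1.7 kcal/mol too high. Counted from the start, the final form is 5.3 kcal/mol higher. The guess for the end minus the start, 5.0 kcal/mol, proved 0.3 kcal/mol too low. I also read off a return barrier of 3.0 kcal/mol. How much does the ring pucker? The total pucker of the ring reads 0.59 Å at the top of the barrier, against 0.55 Å in the chair and 0.75 Å in the twist-boat. What does N1 do on the way? In the chair the total of the bond angles around N1 is about 360°, at the top of the barrier 360°, in the twist-boat about 360°. And the formyl group? At the top of the barrier the tilt about N1-C8, counted from flat, comes to about 0°. The other chair lies beyond this step and was not calculated.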